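In `C[C@H:9]1[C:1](=O)[CH:4]=[C:2]1c1ccc(Cl)cc1>>C/[CH:9]=[C:2](\c1ccc(Cl)cc1)[CH:4]=[C:1]=O` the bond to break is C1-C9, which opens the ring, and no bond has to be made between atoms that stand apart in the reactant. The reactant is a ketone built on a four-membered carbon ring that holds one carbon-carbon double bond. C1 is the carbonyl carbon, joined within the ring to C9 on one side and to C4 on the other. C4 carries one hydrogen and stands in the ring double bond to C2. C2 bears a para-chlorophenyl group and closes the ring through its single bond to C9. C9 carries a methyl group and one hydrogen, and it is the one stereogenic centre drawn in the reactant. The product is an open chain, and three further bonds differ in it as drawn. C2-C9 rises to a double bond, which joins the carbon bearing the methyl group to the carbon bearing the aryl group. C4-C2 drops to a single bond. C1-C4 rises to a double bond, and C1 now bears two double bonds, one to C4 and one to its oxygen.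

41 reactions that we have computed ourselves make up a card (a summary in numbers, counted over reactions of one class) of this reaction's class: each is, as drawn, an electrocyclic ring opening of a cyclobutenone to a vinylketene; all of them start from a 4-methylcyclobutenone with a group at position 3; the card takes, of each reaction, the path that forms the new stereogenic double bond in the (Z) form. Electronic energies throughout, at ωB97M-V/def2-TZVP//B3LYP-D3(BJ)/def2-SVP in the gas phase; barriers are measured from the minimum at the reactant end of the path. The card's median barrier is 27.9 kcal/mol, and eight of ten of its barriers lie between 27.0 kcal/mol and 31.3 kcal/mol. On its own members, one left out at a time, the card's estimate errs by 1.0 kcal/mol on the mean and stays within two kcal/mol for 83% of them. Without this reaction in the count the card's median, its estimate, is 27.9 kcal/mol. 27.8 kcal/mol is the barrier from this reaction's own calculation. Held against the range that eight in ten of the card's barriers fill, this barrier lies inside it. The estimate is 0.1 kcal/mol too high; this miss is smaller than the card's mean error, 1.0 kcal/mol. At the saddle point, for C1-C9 eight of ten of the card's reactions have 2.08 Å to 2.12 Å, the card estimates 2.09 Å, and the calculation gives 2.10 Å.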